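The structure reads as follows: `C[CH2:1][N:4]([C:5]([C:2]1=NO[C@@H](CCCC[C@H]2CCC(=O)O2)C1)=[O:3])[CH2:7][CH3:6]` The structures and energies come from a neural network potential, OrbMol v2. The walk begins at the far end, at the lactone, a ring of carbons closed by an oxygen, with its carbonyl carbon bonded to that oxygen. The ring carbon on the other side of that oxygen is a stereocentre and carries an unbranched chain of methylene groups. The chain leads to another stereocentre in a dihydroisoxazole ring, on the carbon bonded to the ring oxygen. A methylene group links that carbon to C2, which holds a double bond to the ring nitrogen. C2 carries the amide carbonyl carbon C5, and C5 holds O3 and N4. Both ethyl groups sit on N4: C1 leads to an unlabelled methyl group, and C7 leads to C6. The step is a turn about the bond from carbon to nitrogen of a tertiary amide. The drawing leaves several matters open. Which ethyl group faces O3 at each stage of the turn? How far does C5-N4 stretch while the turn is under way? Does N4 stay flat or fold into a pyramid? Do the ring at C2 and the ethyl group at C7 stay still or go along? What does the turn cost in energy, and does the end lie level with the start? At the start C7 stands on the side of O3, and at the end C1 does. The torsion angle O3-C5-N4-C7 is about 5° at the start, 65° in the transition state and about 180° at the end. The torsion angle O3-C5-N4-C1 is about -175° at the start, -60° in the transition state and about 0° at the end. At the transition state C7 and C1 straddle the carbonyl plane and lean toward O3. At the transition state C5-N4 reads 1.43 Å; it is 1.35 Å at the start and 1.35 Å at the end. At the start the total of the bond angles around N4 is 360°, at the saddle point about 335°, at the end 360°. C5-O3 runs from 1.23 Å through 1.21 Å in the transition state to 1.23 Å. The group joined through C7-N4 turns as well. The torsion C6-C7-N4-C1 reads -176° at the saddle point, against about -105° at the start and about 95° at the end. The potential approximates ωB97M-V/def2-TZVPD. At the start C5-C2 is 1.50 Å, at the saddle point 1.48 Å, at the end 1.50 Å. The group joined through C5-C2 turns as well. The zero is the first minimum, with gas-phase electronic energy. The motion crosses a barrier of 16.6 kcal/mol. The barrier belongs to one initial conformer. The end minus the start comes to 0.5 kcal/mol, and the two count as level. Just one of the two paths over the top was followed.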